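The groups on and next to the reacting atoms can be read straight off the drawing: `C[Si](C)(C)Oc1cccc(-[c:1]2[n:6][s:8][c:9](=O)[o:3]2)c1>>C[Si](C)(C)Oc1cccc([C:1]#[N+:6][S-:8])c1.O=[C:9]=[O:3]`. The step drawn here, read from left to right, is a loss of carbon dioxide from a 1,3,4-oxathiazol-2-one to a nitrile sulfide.

C1 carries a benzene ring, and that ring carries a trimethylsilyloxy group meta to C1. The silicon of this group holds three methyl groups and is tied through oxygen to the benzene ring. This group stands two ring positions away from the point where C1 is attached, and it is the same on both sides of the arrow.

The reactant's heterocycle has five ring atoms, running from C1 to N6, S8, C9 and O3 and back to C1. C1 lies between N6 and O3, with the aryl group as its only substituent. C9 lies between S8 and O3 and carries a carbonyl oxygen outside the ring. N6, S8 and O3 carry no substituents, and the heterocycle has no hydrogen on any of its atoms.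

Two bonds break, C1-O3 and S8-C9, and both are bonds of the ring, which opens and falls into two molecules. C9 leaves with O3 and its carbonyl oxygen, and C9-O3 rises to a double bond, giving carbon dioxide. The other molecule keeps the aryl group on C1, and C1-N6 rises to a triple bond. N6 stays joined to S8, now with a formal positive charge on N6 and a formal negative charge on the terminal S8.

On geometries from B3LYP-D3(BJ)/def2-SVP throughout: electronic energies in the gas phase, with barriers from the reactant at its lowest located minimum. The barrier of this step: 39.2 kcal/mol at M06-2X/def2-TZVP; 40.0 kcal/mol at ωB97M-V/def2-TZVP; the move, +0.8 kcal/mol. Its class, 170 steps computed alike, has a median of +1.1 kcal/mol for that change, with eight of ten from +0.7 kcal/mol to +1.2 kcal/mol: this step lies inside that span. A next step of this class computed alike: its barrier at M06-2X/def2-TZVP plus the class's median, give or take 0.4 kcal/mol, is what to expect at ωB97M-V/def2-TZVP: it held in eight of ten or more of these steps. This step's own sum, 40.3 kcal/mol, misses its barrier at ωB97M-V/def2-TZVP by 0.3 kcal/mol: within the allowance; with nothing added the two barriers lie 0.8 kcal/mol apart; this step is one of the 170 steps counted.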